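At the reactant end of the path stands `CC1(C)C=NN=C1O`, with labels `C[C:2]1(C)C=N[N:9]=[C:8]1O`. It is a five-membered ring. The quaternary carbon C2 carries two methyl groups and is bonded to two ring carbons: an unlabelled one that is doubly bonded to nitrogen, and C8. The carbon C8 bears the hydroxyl group and is doubly bonded to N9, and N9 is joined to the other ring nitrogen. In this structure C2 and N9 are both neighbours of C8 and share no bond with each other.

The product is `[H]/[O+]=[C-]\N1N=CC1(C)C`, with labels `[H]/[O+]=[C-:8]\[N:9]1N=C[C:2]1(C)C`. Its ring has four members: N9, the second nitrogen, the unlabelled carbon and C2. The carbon C8 now stands outside the ring, attached to N9 alone among the ring atoms, and is drawn with a negative formal charge next to a protonated, positively charged oxygen. Two bonds change between the drawings. C2-N9 forms, and C2-C8 breaks. The carbon C2 thus passes from C8 to the neighbouring N9, and the ring contracts by one atom.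

Three questions are open. Where do the two bonds stand at successive points of the path? Where along the path does the transition state lie? How high is the barrier?

Two conventions are needed for the walk along the path: the level is B3LYP-D3(BJ)/def2-SVP in the gas phase and the energies are given in electronic energy, unless something else is named; a barrier is counted from the minimum at the reactant end of the path. For the electronic descriptors, the bond orders are of Wiberg's kind, in the IAO basis and the charges are IAO charges.

The thing to look at in the opening part of the stretch is the pair of distances from C2, one to C8 and one to N9. In the calculation, at 25% of the stretch of the path in which the bonds change the electronic energy at B3LYP-D3(BJ)/def2-SVP in the gas phase is 59.3 kcal/mol above the minimum at the reactant end of the path, with C2-N9 at 2.39 Å (bond order 0.08), C2-C8 at 2.02 Å (0.67).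

What to look at next is the place of the saddle point. On this path the transition state lies at 72% of the stretch of the path in which the bonds change. For its character, judged by how far the bond changes have come, the transition state is late. As for the shape of the change, along the path the bonds change in one stage.

The top of the path then answers the question of height. The optimised saddle point corresponds to a barrier in electronic energy above the minimum at the reactant end of the path at B3LYP-D3(BJ)/def2-SVP in the gas phase that comes to 95.6 kcal/mol. A single-point energy on the same geometries gives a barrier in electronic energy above the minimum at the reactant end of the path at ωB97M-V/def2-TZVP//B3LYP-D3(BJ)/def2-SVP in the gas phase that comes to 95.6 kcal/mol.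

Beyond the saddle point the same two distances from C2 are read once again, now close to the product end, where C8 is held by N9 outside the four-membered ring. There, at 97% of the stretch of the path in which the bonds change the electronic energy at B3LYP-D3(BJ)/def2-SVP in the gas phase is 85.3 kcal/mol above the minimum at the reactant end of the path, with C2-N9 at 1.71 Å (bond order 0.77), C2-C8 at 2.42 Å (0.08).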